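Exam question: for the step `CC[B:7](CC)[CH2:5][C:4](C1CC1)=[O:8]>>CC[B:7](CC)[O:8][C:4](C1CC1)=[CH2:5]`, how high is the barrier, how long are the two changing bonds to boron at the transition state, and what kind of transition state is it?

A forecaster answering blind could see the structures, the bonds that change, the level, the medium and the question, but could see no number of the calculation.

As drawn, from left to right, this step is a 1,3-shift of boron from carbon to oxygen in an alpha-boryl ketone.

On the left, B7 is bonded to two ethyl groups and to the methylene carbon C5. C5 is bonded to the carbonyl carbon C4, and C4 carries the cyclopropyl group and the oxygen O8. On the right, B7 is bonded to O8, and C4 is joined to C5 by a double bond. So B7-O8 forms and B7-C5 breaks, while C4-O8 drops to a single bond and C5-C4 rises to a double bond. The ethyl groups and the cyclopropyl group stay as drawn.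

The forecaster thought that boron would stay electrophilic under its two ethyl groups. It reasoned that the oxygen lone pair would catch boron as the ring closed. The forecaster argued that the cyclopropyl group would stabilize positive character at C4. It inferred that this would lower the cost of pushing density from the carbon-oxygen pi bond toward boron. The forecaster judged that bending boron out of its plane would be one main cost. It assumed that the cyclic arrangement of B7, C5, C4 and O8 would be the other. The forecaster concluded that these costs would fix the height of the barrier, and it guessed a single figure for it. The forecaster expected B7-C5 to be stretched well beyond its normal length at the transition state, and it expected B7-O8 to be partly made. The forecaster reasoned that both partial bonds must be present at once. It concluded that the structure would stand at a central position.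

Now the calculation, beginning with its convention for energies. Unless the sentence names something else, read every energy as electronic energy at ωB97M-V/def2-TZVP on geometries from B3LYP-D3(BJ)/def2-SVP in the gas phase and every barrier as measured from the minimum at the reactant end of the path.

How high is the climb? With the saddle point and the minima on both sides kept as optimised at B3LYP-D3(BJ)/def2-SVP, the barrier in electronic energy above the minimum at the reactant end of the path in the gas phase comes to 7.3 kcal/mol at B3LYP-D3(BJ)/def2-SVP, 8.4 kcal/mol at B3LYP/6-31G(d), 4.7 kcal/mol at PBE0-D3(BJ)/def2-SVP, 9.2 kcal/mol at ωB97X-D/6-311+G(d,p) and 5.8 kcal/mol at ωB97M-V/def2-TZVP. The blind forecast of 20.0 kcal/mol for the barrier in electronic energy above the minimum at the reactant end of the path at ωB97M-V/def2-TZVP//B3LYP-D3(BJ)/def2-SVP in the gas phase turned out 14.2 kcal/mol too high.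

For the step from end to end, the calculation has a reaction energy of -15.3 kcal/mol in electronic energy between the minima at the two ends of the path at ωB97M-V/def2-TZVP//B3LYP-D3(BJ)/def2-SVP in the gas phase.

The next question is the surrounding medium. Going from the gas phase to a conductor-like polarizable continuum model of acetonitrile at B3LYP-D3(BJ)/def2-SVP, in electronic energy, raises the barrier, counted from the reactant at its lowest located minimum, by 1.1 kcal/mol. Going from the gas phase to a conductor-like polarizable continuum model of toluene at B3LYP-D3(BJ)/def2-SVP, in electronic energy, moves the barrier, counted from the reactant at its lowest located minimum, by 0.5 kcal/mol: the two values count as about the same.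

Now the geometry, starting with the breaking bond. The path opens with B7-C5 measuring 1.60 Å at the reactant end of the path, and the optimised saddle point has B7-C5 measuring 1.91 Å at the transition state. The forecast of 1.92 Å for B7-C5 turned out 0.01 Å too long, which counts as a hit.

The forming bond comes next. The path closes with B7-O8 measuring 1.37 Å at the product end of the path, and the saddle point has B7-O8 measuring 1.56 Å at the transition state. The forecast of 1.80 Å for B7-O8 turned out 0.24 Å too long.

What remains is the character of the saddle point. By bond order is meant the Wiberg bond order in the IAO basis, by charge the IAO charge, at B3LYP-D3(BJ)/def2-SVP. The computed structure has a B7-O8 bond order of 0.73 at the transition state and a B7-C5 bond order of 0.53. The carbon-carbon and carbon-oxygen bonds of the enolate part show a C5-C4 bond order of 1.33 and a C4-O8 bond order of 1.28.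

How far have the bonds come? B7-O8 has covered 59% of the way to its product bond order, and B7-C5 has covered 45% of the way to its product bond order. The two forming and breaking bonds have made 52% of their change in bond order on average. The blind forecast that the transition state would be central holds: this is a central transition state.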